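On seeing `C[O:4][NH:2][C@@H:7](O)[CH3:3]` beside `C[O:4][C@@H:7](O)[NH:2][CH3:3]`, the forecaster thought of two groups that exchange places on neighbouring atoms. The drawn structures show what has to change. In the reactant the methoxy oxygen O4 is bonded to N2, and the methyl carbon C3 is bonded to C7, the carbon that also bears the hydroxyl group. In the product O4 is bonded to C7 and C3 is bonded to N2. Thus C3-N2 forms and C7-O4 forms, while C7-C3 breaks and N2-O4 breaks. The four reacting atoms make up a ring of four atoms at the transition state.

The forecaster reasoned that an exchange of this kind between saturated, closed-shell centres would be electronically unfavourable and costly. It reasoned that two sigma bonds would have to be given up to a considerable degree before the new bonds could pay anything back. A migrating methyl group was thought to be a poor bridging partner, because its carbon would have to take on roughly five neighbours. Against this the forecaster argued that three features should bring the cost down. The nitrogen-oxygen bond was thought to be weak. The hydroxyl group on C7 was expected to stabilise cationic character at that carbon as O4 departs. The forecaster also expected energy to be released in quantity, since a weak bond and a carbon-carbon bond would be traded for a carbon-oxygen and a carbon-nitrogen bond. The barrier was therefore expected to lie somewhat under the value that the forecaster thought typical of such exchanges.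

For the geometry, the forecaster pictured the methoxy group as only weakly attached above the retained nitrogen-carbon bond, so that C7-O4 should still be long. The forecaster pictured the methyl group as a bridge between C7 and N2, and it thought this the energetically demanding part of the motion. C3-N2 was expected to be partly formed. The forecaster judged that the transition state would be early, because it expected a strong release of energy and forming bonds much longer than in the product.

The RGD1 data set gives the saddle point and the energies: electronic energies at B3LYP-D3/TZVP in the gas phase, each side as the set optimised it. Ours, on the set's geometries, are the bond orders (Wiberg, IAO basis) and the IAO charges, at B3LYP-D3(BJ)/def2-SVP. The set assigned the saddle point to this reaction with a trained classifier, and it reports no path followed from it at a DFT level.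

The geometry of the saddle point comes before the energies, beginning with the bond that the methyl carbon makes to nitrogen. The optimised structure has C3-N2 measuring 2.07 Å at the transition state. On this distance, the forecast of 2.00 Å for C3-N2 was 0.07 Å too short, which counts as a hit. The methoxy oxygen's new contact to carbon is the next one to ask about, and here the saddle point shows C7-O4 measuring 2.19 Å. The forecast of 2.20 Å for C7-O4 was 0.01 Å too long, which counts as a hit. The two breaking bonds complete the ring of four, with C7-C3 measuring 2.12 Å and N2-O4 measuring 2.08 Å.

Lengths alone do not say how much bonding remains, and the bond orders address that question. For the two breaking bonds, the bond order of C7-C3 at the transition state, 0.33, and that of N2-O4, 0.33, are about the same. As shares of the whole change, C7-C3 has made 68% of its change in bond order at the transition state, and N2-O4 has made 69% of its change in bond order. For the forming pair the corresponding shares are these: C3-N2 has made 33% of its change in bond order, and C7-O4 has made 16% of its change in bond order. Across the ring, the four forming and breaking bonds have made 46% of their change in bond order on average. As to where the saddle point stands between the two sides, the blind forecast that the transition state would be early does not hold: the transition state is central.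

The energies remain. Between reactant and product the data set has a reaction energy of -31.8 kcal/mol. The back reaction faces a reverse barrier above the product that comes to 106.7 kcal/mol. In the forward direction the calculation finds a barrier above the reactant that comes to 74.9 kcal/mol. For this height, the blind forecast of 80.0 kcal/mol for the barrier was 5.1 kcal/mol too high.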